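`CC(=O)c1ccc([C:7](=[O:10])[CH:4]=[C:9]=[O:8])cc1.CO[C:3]#[CH:5]`

The bonds that have to be made are O10-C3 and C9-C5, and no bond has to be broken outright in `CC(=O)c1ccc([C:7](=[O:10])[CH:4]=[C:9]=[O:8])cc1.CO[C:3]#[CH:5]>>CO[c:3]1[o:10][c:7](-c2ccc(C(C)=O)cc2)[cH:4][c:9](=[O:8])[cH:5]1`. What else has to be read off the drawing? O10 is the carbonyl oxygen on C7, C9 is the central carbon of the ketene unit, and C4 stands between C7 and C9. On the alkyne, C3 carries the methoxy group and C5 carries a hydrogen. In the product, O10-C7 and C4-C9 are single bonds, C7-C4 is a double bond, and C3-C5, a triple bond in the alkyne, is a ring double bond. The new ring holds six atoms: O10, C7, C4, C9, C5 and C3. As drawn, from left to right, this step is a [4+2] cycloaddition of an alpha-oxoketene with an alkyne to a 4H-pyran-4-one.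

The saddle point and the minima on both sides were optimised at B3LYP-D3(BJ)/def2-SVP, and every other level here is a single point on those geometries. Three things have to be known. How high is the barrier at the geometry's own level, what do the other levels give for this saddle point, and how far does each number lie from the first? Unless something else is named, an energy here is an electronic energy at B3LYP-D3(BJ)/def2-SVP in the gas phase, and a barrier is counted from the separated molecules. The starting number is a barrier in electronic energy above the separated molecules at B3LYP-D3(BJ)/def2-SVP in the gas phase that comes to 2.6 kcal/mol.

A sceptic asks next about the basis set. The calculation on this saddle point brings a barrier in electronic energy above the separated molecules at B3LYP-D3(BJ)/6-31G(d)//B3LYP-D3(BJ)/def2-SVP in the gas phase that comes to 0.9 kcal/mol. A second zero belongs with this basis set, and there the calculation has a barrier in electronic energy above the complex of the two partners at B3LYP-D3(BJ)/6-31G(d)//B3LYP-D3(BJ)/def2-SVP in the gas phase that comes to 7.4 kcal/mol. One caution: in a basis of this size each partner borrows the other's basis functions once the two are close, which lowers the complex and the transition state by a few kcal/mol against the separated molecules (basis-set superposition).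

What about the other functionals? The next level brings a barrier in electronic energy above the separated molecules at PBE0-D3(BJ)/def2-SVP//B3LYP-D3(BJ)/def2-SVP in the gas phase that comes to 2.4 kcal/mol. The level after that brings a barrier in electronic energy above the separated molecules at ωB97X-D/def2-SVP//B3LYP-D3(BJ)/def2-SVP in the gas phase that comes to 7.2 kcal/mol.

Now the two ends of the path, which need checking level by level too. The geometry's own level has a -76.1 kcal/mol reaction energy in electronic energy between the separate, relaxed molecules of the two sides at B3LYP-D3(BJ)/def2-SVP in the gas phase. The other basis set has a -77.5 kcal/mol reaction energy in electronic energy between the separate, relaxed molecules of the two sides at B3LYP-D3(BJ)/6-31G(d)//B3LYP-D3(BJ)/def2-SVP in the gas phase. Then come a -83.8 kcal/mol reaction energy in electronic energy between the separate, relaxed molecules of the two sides at PBE0-D3(BJ)/def2-SVP//B3LYP-D3(BJ)/def2-SVP in the gas phase and a -77.9 kcal/mol reaction energy in electronic energy between the separate, relaxed molecules of the two sides at ωB97X-D/def2-SVP//B3LYP-D3(BJ)/def2-SVP in the gas phase.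

That leaves the third question, how far each barrier lies from the starting number. For the basis set, set against B3LYP-D3(BJ)/def2-SVP, B3LYP-D3(BJ)/6-31G(d)//B3LYP-D3(BJ)/def2-SVP lowers the barrier, counted from the separated molecules, by 1.7 kcal/mol, both in electronic energy in the gas phase. For the next level, set against B3LYP-D3(BJ)/def2-SVP, PBE0-D3(BJ)/def2-SVP//B3LYP-D3(BJ)/def2-SVP moves the barrier, counted from the separated molecules, by 0.2 kcal/mol, which counts as about the same, both in electronic energy in the gas phase. And for the remaining one, set against B3LYP-D3(BJ)/def2-SVP, ωB97X-D/def2-SVP//B3LYP-D3(BJ)/def2-SVP raises the barrier, counted from the separated molecules, by 4.6 kcal/mol, both in electronic energy in the gas phase. Outside that comparison, ωB97M-V/def2-TZVP, which benchmarks usually find more accurate, gives this step a barrier of 9.5 kcal/mol above the separated molecules and a reaction energy of -70.9 kcal/mol on the same geometries.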